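`c1cc([C:7]#[CH:6])ccn1.C[S:2][OH:8]`

I need C6-H8 and C7-S2 made and O8-H8 broken, and the drawing is `c1cc([C:7]#[CH:6])ccn1.C[S:2][OH:8]>>C[S@:2]([C:7](c1ccncc1)=[CH2:6])=[O:8]`. As drawn, from left to right, this step is a syn addition of a sulfenic acid to an alkyne over five centres, giving the vinyl sulfoxide. I take the partners one at a time. In `[CH:6]#[C:7]c1ccncc1`, C6 is the terminal carbon of the alkyne and carries its own hydrogen. C7 is the inner alkyne carbon, and it carries the ring. In `C[S:2][OH:8]`, S2 carries a methyl group and O8, and O8 carries H8. Now I read the two sides against each other. H8 starts on O8 and ends on C6. S2 starts with two neighbours and ends bonded to C7 as well. O8 stays on S2 on both sides. That fixes the atoms to watch: H8 between O8 and C6, and S2 with C7. I commit to three labels: C6-H8, C7-S2, O8-H8.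

I want to follow them by numbers now, so I fix my terms. By bond order is meant the Wiberg bond order in the IAO basis, by charge the IAO charge. Unless something else is named, barriers are counted from the complex of the two partners and given in electronic energy, in the gas phase, at B3LYP-D3(BJ)/def2-SVP.

I look at H8 and at the pair S2 and C7. 2% of the way along the stretch of the path in which the bonds change, the electronic energy at B3LYP-D3(BJ)/def2-SVP in the gas phase lies 6.2 kcal/mol above the complex of the two partners; C6-H8 measures 1.92 Å (bond order 0.06), C7-S2 measures 2.86 Å (0.06), O8-H8 measures 0.98 Å (0.80).

Now the top of the climb. Where does the transition state lie? The transition state comes at 53% of the stretch of the path in which the bonds change. How high does it stand? The calculation gives a barrier that comes to 14.7 kcal/mol in electronic energy above the complex of the two partners at B3LYP-D3(BJ)/def2-SVP in the gas phase. Next to that I set a barrier that comes to 18.4 kcal/mol in electronic energy above the complex of the two partners at ωB97M-V/def2-TZVP//B3LYP-D3(BJ)/def2-SVP in the gas phase. How far have the three bonds moved at that point? At the transition state the three forming and breaking bonds stand, on average, at 38% of their change in bond order; under 40% counts as early and over 60% as late, so it is early; the per cent of the stretch measures something else, the place on the way. How do O8-H8 and C6-H8 compare at the transition state? At the transition state, O8-H8 and C6-H8 are about equally far along. Do these two change one after the other, or as a pair along the whole path? Along the path O8-H8 and C6-H8 change together. And C7-S2, where does it make its change? C7-S2 has made half of its change by 56% of the stretch of the path in which the bonds change. The path runs in one stage.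

Past the transition state I return to H8, and to S2 and C7. 76% of the way along the stretch of the path in which the bonds change, the electronic energy at B3LYP-D3(BJ)/def2-SVP in the gas phase lies 0.1 kcal/mol below the complex of the two partners; C6-H8 measures 1.12 Å (bond order 0.82), C7-S2 measures 2.22 Å (0.63), O8-H8 measures 1.69 Å (0.11). The path goes on beyond the point at 76% of that stretch: the energy there is still 18.2 kcal/mol above the minimum at the product end of the path. For the step I write down a reaction energy of -18.3 kcal/mol in electronic energy between the minima at the two ends of the path at B3LYP-D3(BJ)/def2-SVP in the gas phase. A basis as small as def2-SVP describes oxidised sulfur poorly. B3LYP-D3(BJ)/def2-SVP puts this step's reaction energy too high: on the same geometries ωB97M-V/def2-TZVP gives -25.3 kcal/mol.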